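Start with the drawing: `C[N-:4][N+:2]#[C:8]C(F)(F)F.Fc1cccc(C[C:9]#[CH:7])c1>>C[n:4]1[n:2][c:8](C(F)(F)F)[c:9](Cc2cccc(F)c2)[cH:7]1`. The partner `C[N-:4][N+:2]#[C:8]C(F)(F)F` carries a methyl group on N4 and a trifluoromethyl group on C8. The alkyne `[CH:7]#[C:9]Cc1cccc(F)c1` has a hydrogen on C7 and a methylene on C9, and that methylene holds the 3-fluorophenyl ring. C8-C9 forms and N4-C7 forms, so a ring of five atoms closes. In the other member the alkyne is `[CH:7]#[C:9]CC(F)(F)F`, where the same methylene holds a trifluoromethyl group in place of the ring. The change sits on the methylene, one carbon away from the reacting atom C9.

From these structures the forecaster reasoned that the alkyne would act as the electron donor. The trifluoromethyl group on C8 should make its partner electron-poor. A trifluoromethyl group on the methylene should pull density out of the alkyne and should make it a worse donor. That pull would raise the barrier. The forecaster judged the 3-fluorophenyl group much less withdrawing, and it pictured the ring lying over the other partner for some dispersion help. The forecaster expected the methylene to insulate the reacting carbons. It concluded that the 3-fluorophenyl member would have the lower barrier, and it guessed a size for the gap.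

The level is ωB97M-V/def2-TZVP//B3LYP-D3(BJ)/def2-SVP in the gas phase, the energies are given in electronic energy and a barrier is counted from the complex of the two partners, unless something else is named. On the order of the two barriers, the blind forecast that the 3-fluorophenyl member would have the lower barrier does not hold: the barrier in electronic energy above the complex of the two partners at ωB97M-V/def2-TZVP//B3LYP-D3(BJ)/def2-SVP in the gas phase for the trifluoromethyl member, 11.8 kcal/mol, is lower than that for the 3-fluorophenyl member, 13.2 kcal/mol. The blind forecast of 1.2 kcal/mol for the gap by which the 3-fluorophenyl member would lie below the other, both barriers taken in electronic energy above the complex of the two partners at ωB97M-V/def2-TZVP//B3LYP-D3(BJ)/def2-SVP in the gas phase, came out 2.6 kcal/mol too large. Measured between the two members, the barrier in electronic energy above the complex of the two partners at ωB97M-V/def2-TZVP//B3LYP-D3(BJ)/def2-SVP in the gas phase of the 3-fluorophenyl member lies 1.4 kcal/mol above that of the trifluoromethyl member.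

Now to the transition states, where the reacting atoms form a ring of five atoms in each member. By bond order is meant the Wiberg bond order in the IAO basis, at B3LYP-D3(BJ)/def2-SVP. The group that was changed hangs on the methylene at C9, and the bond to ask about next is C8-C9. The optimised structures show C8-C9 at 2.36 Å and N4-C7 at 2.39 Å at the transition state of the 3-fluorophenyl member, with C8-C9 at 2.35 Å and N4-C7 at 2.44 Å at the transition state of the trifluoromethyl member beside it. The two members are about the same in the C8-C9 distance, the share of its change in bond order that C8-C9 has made and the share of its change in bond order that N4-C7 has made, all at the transition state. The other new bond is N4-C7, and there N4-C7 at the transition state of the trifluoromethyl member, 2.44 Å, is longer than that bond at the transition state of the 3-fluorophenyl member, 2.39 Å. Inside each structure, C8-C9 and N4-C7 are about equally far along at the transition state of the 3-fluorophenyl member, and at the transition state of the trifluoromethyl member, C8-C9 and N4-C7 are about equally far along. As for the place on the path, the transition state is early in both members.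

The step ends in `Cn1cc(Cc2cccc(F)c2)c(C(F)(F)F)n1` for one member and `Cn1cc(CC(F)(F)F)c(C(F)(F)F)n1` for the other. The reaction energy in electronic energy between the minima at the two ends of the path at ωB97M-V/def2-TZVP//B3LYP-D3(BJ)/def2-SVP in the gas phase for the 3-fluorophenyl member, -111.7 kcal/mol, is higher than that for the trifluoromethyl member, -115.1 kcal/mol. The calculation also comes to a barrier of 11.3 kcal/mol in electronic energy above the complex of the two partners at B3LYP-D3(BJ)/def2-SVP in the gas phase for the 3-fluorophenyl member. Beside it stands a barrier of 9.5 kcal/mol in electronic energy above the complex of the two partners at B3LYP-D3(BJ)/def2-SVP in the gas phase for the trifluoromethyl member.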